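`CC[C:8]1=[C:2](C(F)(F)F)[O:10][C:6](=[O:1])[C:4]1=[O:9]`

What happens to the loss of carbon monoxide from this ring when the ethyl group on C8 is replaced by a trimethylsilyl group?

Start with the drawings. The ethyl member is `CC[C:8]1=[C:2](C(F)(F)F)[O:10][C:6](=[O:1])[C:4]1=[O:9]` and the trimethylsilyl member is `C[Si](C)(C)[C:8]1=[C:2](C(F)(F)F)[O:10][C:6](=[O:1])[C:4]1=O`. Each is a five-membered ring. Its atoms run C8, C2, O10, C6, C4 and back to C8. C8 is double-bonded to C2, and C2 carries a trifluoromethyl group. C6 and C4 are both carbonyl carbons. C6 leaves with O1 as carbon monoxide, so O10-C6 and C6-C4 break. O10-C2 rises to a double bond, C4-C8 rises to a double bond, C6-O1 rises to a triple bond, and C8-C2 drops to a single bond. What remains is an open chain, `CC[C:8](=[C:4]=[O:9])[C:2](=[O:10])C(F)(F)F` for the ethyl member. The varied group sits on C8, an atom that loses no bond, yet both ring bonds of C8 change.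

The forecaster mistakenly reasoned that C8 would turn electron poor as the ketene formed, though in a ketene that carbon is the electron-rich one and the central carbon, here C4, is electron poor. It thought that silicon would donate into that system through its polarizable carbon-silicon bonds. An ethyl group should give only weak donation. The forecaster concluded that the silyl group would stabilise the transition state more than the ring reactant. The forecaster expected the trimethylsilyl member to have the lower barrier and guessed a figure for the gap.

The level is ωB97M-V/def2-TZVP//B3LYP-D3(BJ)/def2-SVP in the gas phase and the energies are given in electronic energy, unless something else is named; a barrier is counted from the reactant at its lowest located minimum. Concerning the direction of the effect, the blind forecast that the trimethylsilyl member would have the lower barrier holds: the barrier in electronic energy above the reactant at its lowest located minimum at ωB97M-V/def2-TZVP//B3LYP-D3(BJ)/def2-SVP in the gas phase for the trimethylsilyl member, 25.9 kcal/mol, is lower than that for the ethyl member, 28.5 kcal/mol. The blind forecast of 2.0 kcal/mol for the gap by which the trimethylsilyl member would lie below the other, both barriers taken in electronic energy above the reactant at its lowest located minimum at ωB97M-V/def2-TZVP//B3LYP-D3(BJ)/def2-SVP in the gas phase, came out 0.6 kcal/mol too small, which counts as a hit. Stated from one member to the other, the barrier in electronic energy above the reactant at its lowest located minimum at ωB97M-V/def2-TZVP//B3LYP-D3(BJ)/def2-SVP in the gas phase of the trimethylsilyl member lies 2.6 kcal/mol below that of the ethyl member.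

Now look at the two transition states. C4 is bonded directly to C8, and the question there is the length of its bond to C6. C6-C4 at the transition state of the ethyl member, 2.05 Å, is longer than that bond at the transition state of the trimethylsilyl member, 2.01 Å. The bond orders are of Wiberg's kind, in the IAO basis, at B3LYP-D3(BJ)/def2-SVP. On that measure, the share of its change in bond order that C6-C4 has made at the transition state of the ethyl member, 57%, and that at the transition state of the trimethylsilyl member, 53%, are about the same.

The other breaking bond joins C6 to O10, and O10 is attached to C2, the other ring neighbour of C8. O10-C6 has covered 79% of the way to its product bond order at the transition state of the ethyl member, and O10-C6 has covered 74% of the way to its product bond order at the transition state of the trimethylsilyl member. O10-C6 is further along than C6-C4 at the transition state of the ethyl member, and at the transition state of the trimethylsilyl member, C6-C4 is less advanced than O10-C6. The transition state is late in both members.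

At the end of the step, with the carbon monoxide gone, the reaction energy in electronic energy between the separate, relaxed molecules of the two sides at ωB97M-V/def2-TZVP//B3LYP-D3(BJ)/def2-SVP in the gas phase for the trimethylsilyl member, 3.1 kcal/mol, is lower than that for the ethyl member, 11.7 kcal/mol.

Back at the ring oxygen, O10-C6 at the transition state of the trimethylsilyl member, 2.04 Å, is shorter than that bond at the transition state of the ethyl member, 2.12 Å. Does the O10-C6 distance at the transition state go along with the barrier here?

In this pair the lower barrier in electronic energy above the reactant at its lowest located minimum at ωB97M-V/def2-TZVP//B3LYP-D3(BJ)/def2-SVP in the gas phase goes with the shorter O10-C6 distance at the transition state.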